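The question is how the step `C=C/[CH:2]=[N+:1](\C)[CH2-:7].c1coc(C[C:8]#[CH:4])n1>>C=C[C@@H:2]1[N:1](C)[CH2:7][CH:4]=[C:8]1Cc1ncco1` runs along its path from the reactant end to the product end: where the transition state lies and how high the barrier stands.

In the ylide `C=C/[CH:2]=[N+:1](\C)[CH2-:7]`, C2 carries one hydrogen and a vinyl group and is double-bonded to N1. N1 bears a methyl group and the formal positive charge. C7 is a methylene end on N1 and holds the formal negative charge. C2 and C7 are thus the two carbons joined to N1 besides the methyl carbon. In the alkyne `c1coc(C[C:8]#[CH:4])n1`, C4 is the terminal carbon with its one hydrogen. C8 is the inner carbon of the triple bond, and a methylene group links it to an oxazole ring.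

Two bonds form, C2-C8 and C7-C4, so a ring closes through N1. In the drawing, C2-N1 drops to a single bond and C8-C4 drops to a double bond. The product `C=C[C@@H:2]1[N:1](C)[CH2:7][CH:4]=[C:8]1Cc1ncco1` holds a five-membered ring with one nitrogen and one carbon-carbon double bond. Its N1 has three single bonds, to C2, to C7 and to the methyl group, and carries no formal charge. Its C2 bears four different groups: hydrogen, the vinyl group, N1 and C8.

The step drawn here, read from left to right, is a 1,3-dipolar cycloaddition of an azomethine ylide to an alkyne.

Where on the path does the transition state lie? The transition state comes at 25% of the stretch of the path in which the bonds change.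

Unless the sentence names something else, read every energy as electronic energy at B3LYP-D3(BJ)/def2-SVP in the gas phase and every barrier as measured from the complex of the two partners. The charges are IAO charges and the bond orders are of Wiberg's kind, in the IAO basis.

The atoms to look at now are C2 and C8, and C7 and C4. Once 25% of the stretch of the path in which the bonds change lies behind, the electronic energy at B3LYP-D3(BJ)/def2-SVP in the gas phase has come to 4.9 kcal/mol above the complex of the two partners; C2-C8 measures 2.58 Å (bond order 0.17), C7-C4 measures 2.34 Å (0.26).

How high is the barrier? The calculation puts the climb at a 4.9 kcal/mol barrier at B3LYP-D3(BJ)/def2-SVP in the gas phase, in electronic energy, above the complex of the two partners. Beside it stands a 5.8 kcal/mol barrier at ωB97M-V/def2-TZVP//B3LYP-D3(BJ)/def2-SVP in the gas phase, in electronic energy, above the complex of the two partners.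

How far have the two forming bonds come at the transition state? The two forming bonds have made 20% of their change in bond order at the transition state, on average: by that measure (under 40% early, over 60% late) it is early; where it lies on the way, in per cent of the stretch, is another measure.

The path runs in one stage.

What do C2-C8 and C7-C4 look like towards the close of the stretch? Once 97% of the stretch of the path in which the bonds change lies behind, the electronic energy at B3LYP-D3(BJ)/def2-SVP in the gas phase has come to 55.1 kcal/mol below the complex of the two partners; C2-C8 measures 1.65 Å (bond order 0.90), C7-C4 measures 1.55 Å (0.99).

The point at 97% of that stretch is not the path's end: its energy stands 12.7 kcal/mol above the minimum at the product end of the path. The step comes with a reaction energy of -67.8 kcal/mol at B3LYP-D3(BJ)/def2-SVP in the gas phase, in electronic energy, between the minima at the two ends of the path.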